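`C/[C:2](=[CH:6]/[CH:4]=[N:9]/CC#N)[O:5][SiH:1](C)C`

Notes to self, so I can rebuild this step later from the drawing alone.

C2 carries a methyl group and O5, and O5 carries Si1. Si1 holds one hydrogen and two methyl groups. At the other end of the chain, N9 carries a cyanomethyl group and is double-bonded to C4. C6 and C4 each carry one hydrogen. Three carbons, C2, C6 and C4, lie between O5 and N9.

The step as drawn: `C/[C:2](=[CH:6]/[CH:4]=[N:9]/CC#N)[O:5][SiH:1](C)C>>C[C:2](/[CH:6]=[CH:4]\[N:9](CC#N)[SiH:1](C)C)=[O:5]`.

As drawn, from left to right, this step is a 1,5-shift of a silyl group from oxygen to nitrogen.

Going across the arrow, N9-Si1 forms and O5-Si1 breaks. C4-C6 rises to a double bond and C2-O5 rises to a double bond. N9-C4 drops to a single bond and C6-C2 drops to a single bond. The product therefore has a ketone carbon at C2 and a silyl group on N9. The bonds of the cyanomethyl group stay as drawn.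

The saddle point and the minima on both sides were optimised at B3LYP-D3(BJ)/def2-SVP. Every other level here is a single point on those geometries. That leaves three things to look up. How high is the barrier for carrying the silyl group across the chain? How far do the values differ from level to level? On which side of zero does the reaction energy land at each level?

What follows is electronic energy at B3LYP-D3(BJ)/def2-SVP in the gas phase wherever nothing else is named, with each barrier counted from the reactant at its lowest located minimum.

Start with the level of the geometries, where the step has a barrier in electronic energy above the reactant at its lowest located minimum at B3LYP-D3(BJ)/def2-SVP in the gas phase that comes to 3.6 kcal/mol. Next comes a barrier in electronic energy above the reactant at its lowest located minimum at B3LYP/def2-SVP//B3LYP-D3(BJ)/def2-SVP in the gas phase that comes to 4.7 kcal/mol. A change of both functional and basis set brings a barrier in electronic energy above the reactant at its lowest located minimum at M06-2X/6-311+G(d,p)//B3LYP-D3(BJ)/def2-SVP in the gas phase that comes to 5.2 kcal/mol. Keeping that basis set and changing the functional, the calculation has a barrier in electronic energy above the reactant at its lowest located minimum at ωB97X-D/6-311+G(d,p)//B3LYP-D3(BJ)/def2-SVP in the gas phase that comes to 4.9 kcal/mol. Keeping that functional and changing the basis set, the saddle point comes out with a barrier in electronic energy above the reactant at its lowest located minimum at ωB97X-D/def2-TZVP//B3LYP-D3(BJ)/def2-SVP in the gas phase that comes to 5.0 kcal/mol.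

Now the two ends of the step, in the same sequence. The calculation starts with a -0.4 kcal/mol reaction energy in electronic energy between the separate, relaxed molecules of the two sides at B3LYP-D3(BJ)/def2-SVP in the gas phase. The next entry is a 1.3 kcal/mol reaction energy in electronic energy between the separate, relaxed molecules of the two sides at B3LYP/def2-SVP//B3LYP-D3(BJ)/def2-SVP in the gas phase. Then comes a 0.3 kcal/mol reaction energy in electronic energy between the separate, relaxed molecules of the two sides at M06-2X/6-311+G(d,p)//B3LYP-D3(BJ)/def2-SVP in the gas phase. After that stands a -1.0 kcal/mol reaction energy in electronic energy between the separate, relaxed molecules of the two sides at ωB97X-D/6-311+G(d,p)//B3LYP-D3(BJ)/def2-SVP in the gas phase. The sequence closes with a 0.9 kcal/mol reaction energy in electronic energy between the separate, relaxed molecules of the two sides at ωB97X-D/def2-TZVP//B3LYP-D3(BJ)/def2-SVP in the gas phase.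

What remains is the gap between each single point and the level of the geometries, again in the same sequence. To begin, going from B3LYP-D3(BJ)/def2-SVP to B3LYP/def2-SVP//B3LYP-D3(BJ)/def2-SVP, in electronic energy in the gas phase, raises the barrier, counted from the reactant at its lowest located minimum, by 1.1 kcal/mol. For the next pair, going from B3LYP-D3(BJ)/def2-SVP to M06-2X/6-311+G(d,p)//B3LYP-D3(BJ)/def2-SVP, in electronic energy in the gas phase, raises the barrier, counted from the reactant at its lowest located minimum, by 1.6 kcal/mol. Then, going from B3LYP-D3(BJ)/def2-SVP to ωB97X-D/6-311+G(d,p)//B3LYP-D3(BJ)/def2-SVP, in electronic energy in the gas phase, raises the barrier, counted from the reactant at its lowest located minimum, by 1.3 kcal/mol. For the final pair, going from B3LYP-D3(BJ)/def2-SVP to ωB97X-D/def2-TZVP//B3LYP-D3(BJ)/def2-SVP, in electronic energy in the gas phase, raises the barrier, counted from the reactant at its lowest located minimum, by 1.4 kcal/mol.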